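I start with the drawing: `C/[N:2]=[C:6](\c1ccc(F)cc1)[O:3][c:1]1ccccc1>>C[N:2]([C:6](c1ccc(F)cc1)=[O:3])[c:1]1ccccc1`. N2 carries a methyl group and is double-bonded to C6. C6 carries a fluorophenyl ring and is single-bonded to O3. O3 is bonded to C1, a carbon of the phenyl ring. On the right, that ring sits on N2. So C1-N2 forms and C1-O3 breaks. O3-C6 rises to a double bond, and C6-N2 drops to a single bond. The step drawn here, read from left to right, is a Chapman rearrangement.

What should the climb cost? The forecaster reasoned that the lone pair of N2 would attack C1 in the same motion that would break C1-O3. The forecaster pictured C1 going roughly tetrahedral at the saddle point. The forecaster expected the phenyl ring to give up part of its stabilisation there. It argued that this ring would have no group to carry the negative charge. The forecaster thought the methyl group would leave N2 an unexceptional nucleophile. The fluorophenyl ring should do little to the reacting core. The forecaster inferred its figure for the barrier from the geometric cost and the disturbed ring.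

And the far side? The forecaster reasoned that the amide would have a carbon-oxygen double bond stronger than the carbon-nitrogen double bond of the imidate. It reasoned that the nitrogen lone pair would spread into the carbonyl. It argued that trading an oxygen-aryl bond for a nitrogen-aryl bond would also help. The forecaster expected the step to run downhill.

Now I need a reference. The level is ωB97M-V/def2-TZVP//B3LYP-D3(BJ)/def2-SVP in the gas phase and the energies are given in electronic energy, unless something else is named; a barrier is counted from the reactant at its lowest located minimum. The calculation gives a 40.3 kcal/mol barrier in electronic energy above the reactant at its lowest located minimum at ωB97M-V/def2-TZVP//B3LYP-D3(BJ)/def2-SVP in the gas phase. As to the climb, the blind forecast of 40.0 kcal/mol for the barrier in electronic energy above the reactant at its lowest located minimum at ωB97M-V/def2-TZVP//B3LYP-D3(BJ)/def2-SVP in the gas phase lies 0.3 kcal/mol under the calculated value and counts as a hit.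

I move away from the bare electronic energy, one term at a time. Zero-point energy is the vibrational energy that a molecule keeps even in its lowest vibrational state. With that term, I have a 38.8 kcal/mol barrier in electronic energy with zero-point energy above the reactant at its lowest located minimum at ωB97M-V/def2-TZVP//B3LYP-D3(BJ)/def2-SVP in the gas phase. Enthalpy comes next, with a 38.7 kcal/mol barrier in enthalpy above the reactant at its lowest located minimum at ωB97M-V/def2-TZVP//B3LYP-D3(BJ)/def2-SVP in the gas phase. Free energy brings a 39.2 kcal/mol barrier in free energy (harmonic, 1 atm) above the reactant at its lowest located minimum at ωB97M-V/def2-TZVP//B3LYP-D3(BJ)/def2-SVP in the gas phase. The treatment of the low modes brings a 38.9 kcal/mol barrier in free energy (low modes after Grimme, 1 atm) above the reactant at its lowest located minimum at ωB97M-V/def2-TZVP//B3LYP-D3(BJ)/def2-SVP in the gas phase. A change of standard state brings a 39.2 kcal/mol barrier in free energy (harmonic, 1 M) above the reactant at its lowest located minimum at ωB97M-V/def2-TZVP//B3LYP-D3(BJ)/def2-SVP in the gas phase and a 38.9 kcal/mol barrier in free energy (low modes after Grimme, 1 M) above the reactant at its lowest located minimum at ωB97M-V/def2-TZVP//B3LYP-D3(BJ)/def2-SVP in the gas phase.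

Now I keep the geometries and change the functional. On the geometries optimised at B3LYP-D3(BJ)/def2-SVP, the saddle point's and those of the minima on both sides, the barrier in electronic energy above the reactant at its lowest located minimum in the gas phase comes to 39.4 kcal/mol at B3LYP-D3(BJ)/def2-SVP, 39.8 kcal/mol at B3LYP-D3(BJ)/6-31G(d), 43.4 kcal/mol at M06-2X/6-31G(d), 37.8 kcal/mol at PBE0-D3(BJ)/def2-SVP and 40.3 kcal/mol at ωB97M-V/def2-TZVP. I take the shifts one at a time. First, going from B3LYP-D3(BJ)/def2-SVP to B3LYP-D3(BJ)/6-31G(d)//B3LYP-D3(BJ)/def2-SVP, in electronic energy in the gas phase, moves the barrier, counted from the reactant at its lowest located minimum, by 0.5 kcal/mol, which counts as about the same. Next, going from B3LYP-D3(BJ)/def2-SVP to M06-2X/6-31G(d)//B3LYP-D3(BJ)/def2-SVP, in electronic energy in the gas phase, raises the barrier, counted from the reactant at its lowest located minimum, by 4.0 kcal/mol. Then, going from B3LYP-D3(BJ)/def2-SVP to PBE0-D3(BJ)/def2-SVP//B3LYP-D3(BJ)/def2-SVP, in electronic energy in the gas phase, lowers the barrier, counted from the reactant at its lowest located minimum, by 1.6 kcal/mol.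

Continuum solvent comes last. Going from the gas phase to a conductor-like polarizable continuum model of acetonitrile at B3LYP-D3(BJ)/def2-SVP, in electronic energy, lowers the barrier, counted from the reactant at its lowest located minimum, by 1.5 kcal/mol. Next, going from the gas phase to the SMD (solvation model based on density) continuum model of acetonitrile at B3LYP-D3(BJ)/def2-SVP, in electronic energy, lowers the barrier, counted from the reactant at its lowest located minimum, by 2.1 kcal/mol. Then, going from the gas phase to a conductor-like polarizable continuum model of toluene at B3LYP-D3(BJ)/def2-SVP, in electronic energy, moves the barrier, counted from the reactant at its lowest located minimum, by 0.8 kcal/mol, which counts as about the same. Finally, going from the gas phase to the SMD (solvation model based on density) continuum model of toluene at B3LYP-D3(BJ)/def2-SVP, in electronic energy, lowers the barrier, counted from the reactant at its lowest located minimum, by 1.5 kcal/mol.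

Now I go to where the step leads. The path shows a reaction energy in electronic energy between the minima at the two ends of the path at ωB97M-V/def2-TZVP//B3LYP-D3(BJ)/def2-SVP in the gas phase that comes to -16.6 kcal/mol. It also shows a reaction energy in electronic energy between the minima at the two ends of the path at B3LYP-D3(BJ)/def2-SVP in the gas phase that comes to -17.6 kcal/mol. The calculation adds a reaction energy in electronic energy between the separate, relaxed molecules of the two sides at ωB97M-V/def2-TZVP//B3LYP-D3(BJ)/def2-SVP in the gas phase that comes to -20.4 kcal/mol. The blind forecast of -19.0 kcal/mol for the reaction energy in electronic energy between the separate, relaxed molecules of the two sides at ωB97M-V/def2-TZVP//B3LYP-D3(BJ)/def2-SVP in the gas phase lies 1.4 kcal/mol over the calculated value and counts as a hit.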